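The bonds come first, and this is the step on the bench: `[Cu:4]<-1(<-[CH:3](CC/C(=N\N=C2/N(C(=O)c3ccccc3)C(CS2)=O)C)=[CH2:5]1)(<-[P:1](C(C)(C)C)(C(C)(C)C)C(C)(C)C)[B:2]1OCCO1>>[Cu:4]([C@H:3](CC/C(C)=N\N=C1/N(C(CS1)=O)C(c1ccccc1)=O)[CH2:5][B:2]1OCCO1)<-[P:1](C(C)(C)C)(C(C)(C)C)C(C)(C)C`. As drawn, C5-B2 forms while Cu4-B2 and Cu4-C5 break. The change drawn is an insertion of an alkene into a copper-boron bond that leaves copper on the inner carbon. The ligands of Cu4 at the start include tri-tert-butylphosphine and a boryl group, and the alkene C3-C5 sits side-on on the same copper. The boron B2 lies in a five-membered ring with two oxygens, and the chain from C3 runs out to a hydrazone-type link and a benzoyl-bearing thiazolidinone ring. Behind both energies and geometries stands a neural network potential named OrbMol v2; OrbMol v2 approximates ωB97M-V/def2-TZVPD, and a small network taught at that level on like steps corrected both geometries and energies. All three points were calculated as singlets.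

The forecaster had the structures, the type of step, the method and a remark on the start, and no number. The forecaster judged the boryl a strongly electron-releasing, tightly held group whose boron kept an empty orbital, and it reasoned that the compact ring left B2 exposed enough to ease attack on the terminal carbon C5. It judged the side-on hold of the unactivated alkene fairly weak, yet took that bound form as a real minimum to count from. It reasoned that the motion was a four-centre slide, with C5 moving toward B2 while C3 tightened onto Cu4. It expected copper on a secondary carbon beside the bulky phosphine to cost some strain, but reasoned that passing from a crowded three-coordinate start to a two-coordinate, nearly linear end would repay it. It treated the distant hydrazone-like chain as a spectator. From the polarised copper-boron bond and the ready boron orbital it expected a low barrier and an early to middling saddle, with Cu4-B2 stretched only a little, and it judged the trade of bonds clearly exothermic.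

The zero is the starting minimum, in gas-phase electronic energy. The calculation found a saddle point 12.8 kcal/mol above the start. The barrier is that of one initial conformer. The forecast of 10.5 kcal/mol for the barrier proved 2.3 kcal/mol too low. The end lies 22.4 kcal/mol below the start. For end minus start the guess was -20.0 kcal/mol, 2.4 kcal/mol too high.

How far does the bond to boron stretch? At the start Cu4-B2 is 2.05 Å, at the saddle point 2.08 Å. The forecast of 2.15 Å for Cu4-B2 at the saddle point turned out 0.07 Å too long. Now turn to the alkene carbons. At the start Cu4-C5 is 2.06 Å, at the transition state 2.02 Å, at the end 2.98 Å. Cu4-C3 passes from 2.13 Å at the start to 1.99 Å in the transition state and to 1.96 Å at the end. At the saddle point C3-C5 reads 1.48 Å; it is 1.38 Å at the start and 1.55 Å at the end. The phosphine takes part as well. At the transition state Cu4-P1 measures 2.18 Å; it is 2.29 Å at the start and 2.22 Å at the end.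

The finished product holds C3 on copper and the boron ring on C5. C5-B2 is 1.56 Å at the end. No length is given for C5-B2 at the saddle, where the method is less certain.

Three limits belong in this note for anyone planning around the step. The drawing set the direction of addition, the calculation did not find it, and the direction that puts Cu4 on C5 is not part of this account. No other reactive group of the molecule was tried. Just this step of the cycle was computed.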